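`C[CH:4]=O.CN(C)[CH:9]=[CH2:6]`

Four atoms make up the ring in which the bonds change at the saddle point: C4, H4, C9 and C6. C4 is the carbonyl carbon of the aldehyde `C[CH:4]=O`, and H4 is the hydrogen it carries. C9 and C6 are the two carbons of the double bond in `CN(C)[CH:9]=[CH2:6]`, where C9 bears the dimethylamino group and C6 is the methylene end.

What has to happen for `CN(C)[CH2:9][CH2:6][C:4](C)=O` to result? C4-H4 breaks. C9-H4 forms, and C6-C4 forms. C9-C6 drops to a single bond. The carbonyl group stays in place and ends up as a ketone, two carbons away from the nitrogen.

The saddle point and the minima on both sides of it were optimised at B3LYP-D3(BJ)/def2-SVP. Every other level is a single point on those structures.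

How high is the barrier of this step, and what does each of the other levels say of it? A convention is needed before any energy: unless something else is named, an energy here is an electronic energy at B3LYP-D3(BJ)/def2-SVP in the gas phase, and a barrier is counted from the separated molecules.

What does the geometry's own level find? The calculation gives a barrier in electronic energy above the separated molecules at B3LYP-D3(BJ)/def2-SVP in the gas phase that comes to 35.4 kcal/mol.

What comes out with the two remaining levels, taken one after the other? One single-point evaluation yields a barrier in electronic energy above the separated molecules at M06-2X/def2-TZVP//B3LYP-D3(BJ)/def2-SVP in the gas phase that comes to 39.1 kcal/mol. The other yields a barrier in electronic energy above the separated molecules at ωB97M-V/def2-TZVP//B3LYP-D3(BJ)/def2-SVP in the gas phase that comes to 38.8 kcal/mol.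

How do these stand against the level of the geometry? In the same order of levels, set against B3LYP-D3(BJ)/def2-SVP, M06-2X/def2-TZVP//B3LYP-D3(BJ)/def2-SVP raises the barrier, counted from the separated molecules, by 3.6 kcal/mol, both in electronic energy in the gas phase. Likewise, set against B3LYP-D3(BJ)/def2-SVP, ωB97M-V/def2-TZVP//B3LYP-D3(BJ)/def2-SVP raises the barrier, counted from the separated molecules, by 3.3 kcal/mol, both in electronic energy in the gas phase.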